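Three bonds have to be made or broken in `C[C@@H:1](c1ccoc1)[C:5](=O)[CH:6]=[N+:2]=[N-:7]>>C[C@@H:1](c1ccoc1)[CH:6]=[C:5]=O.[N:2]#[N:7]`: C6-N2 breaks, C1-C5 breaks, and the new bond C1-C6 forms. Beside these three, C5-C6 rises to a double bond, and N2-N7 becomes the triple bond of dinitrogen. C1 carries the methyl group and the furan ring, and in this one step it changes its partner from C5 to C6. The diazo ketone `C[C@H](C(=O)C=[N+]=[N-])c1ccoc1` thereby gives two separate molecules, the ketene `C[C@H](C=C=O)c1ccoc1` and `N#N`. How high does the saddle point of this step stand above the reactant? And what happens to that number when the kind of energy, the standard state, the level of theory or the medium is varied? All the numbers that answer these questions belong to one and the same saddle point.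

Energies are given in electronic energy at ωB97M-V/def2-TZVP//B3LYP-D3(BJ)/def2-SVP in the gas phase, unless something else is named, and a barrier is counted from the reactant at its lowest located minimum. On that footing, the calculation gives the step a 34.9 kcal/mol barrier in electronic energy above the reactant at its lowest located minimum at ωB97M-V/def2-TZVP//B3LYP-D3(BJ)/def2-SVP in the gas phase. This bare electronic energy is the start of a walk through the kinds of energy.

What does the zero-point energy do to the number? The next entry is a 31.6 kcal/mol barrier in electronic energy with zero-point energy above the reactant at its lowest located minimum at ωB97M-V/def2-TZVP//B3LYP-D3(BJ)/def2-SVP in the gas phase. For comparison, going from electronic energy to electronic energy with zero-point energy at B3LYP-D3(BJ)/def2-SVP in the gas phase lowers the barrier, counted from the reactant at its lowest located minimum, by 3.2 kcal/mol.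

Where does the barrier stand as an enthalpy? The walk continues with a 32.1 kcal/mol barrier in enthalpy above the reactant at its lowest located minimum at ωB97M-V/def2-TZVP//B3LYP-D3(BJ)/def2-SVP in the gas phase. Alongside it, going from electronic energy to enthalpy at B3LYP-D3(BJ)/def2-SVP in the gas phase lowers the barrier, counted from the reactant at its lowest located minimum, by 2.8 kcal/mol.

And as a free energy? Then comes a 31.3 kcal/mol barrier in free energy (harmonic, 1 atm) above the reactant at its lowest located minimum at ωB97M-V/def2-TZVP//B3LYP-D3(BJ)/def2-SVP in the gas phase. For comparison, going from electronic energy to free energy (harmonic, 1 atm) at B3LYP-D3(BJ)/def2-SVP in the gas phase lowers the barrier, counted from the reactant at its lowest located minimum, by 3.6 kcal/mol.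

Does the treatment of the low modes move the free energy? The calculation arrives at a 31.2 kcal/mol barrier in free energy (low modes after Grimme, 1 atm) above the reactant at its lowest located minimum at ωB97M-V/def2-TZVP//B3LYP-D3(BJ)/def2-SVP in the gas phase. The matching shift is this: going from electronic energy to free energy (low modes after Grimme, 1 atm) at B3LYP-D3(BJ)/def2-SVP in the gas phase lowers the barrier, counted from the reactant at its lowest located minimum, by 3.6 kcal/mol.

The standard state of a free energy for a dissolved species is the reference concentration at which that free energy is quoted. With this reference, the harmonic treatment yields a 31.3 kcal/mol barrier in free energy (harmonic, 1 M) above the reactant at its lowest located minimum at ωB97M-V/def2-TZVP//B3LYP-D3(BJ)/def2-SVP in the gas phase. The treatment of the low modes yields a 31.2 kcal/mol barrier in free energy (low modes after Grimme, 1 M) above the reactant at its lowest located minimum at ωB97M-V/def2-TZVP//B3LYP-D3(BJ)/def2-SVP in the gas phase.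

What does each level of theory make of the same geometries? Returning to the electronic energy, the barrier in electronic energy above the reactant at its lowest located minimum in the gas phase, always with the saddle point and the minima on both sides as optimised at B3LYP-D3(BJ)/def2-SVP, comes to 42.9 kcal/mol at B3LYP-D3(BJ)/def2-SVP, 39.7 kcal/mol at B3LYP-D3(BJ)/6-31G(d), 38.0 kcal/mol at B3LYP-D3(BJ)/def2-TZVP, 39.7 kcal/mol at ωB97X-D/6-311+G(d,p) and 34.9 kcal/mol at ωB97M-V/def2-TZVP. Each of these can be set against the level of the geometries themselves. For the first of the other levels, in electronic energy in the gas phase, the change from B3LYP-D3(BJ)/def2-SVP to B3LYP-D3(BJ)/6-31G(d)//B3LYP-D3(BJ)/def2-SVP lowers the barrier, counted from the reactant at its lowest located minimum, by 3.2 kcal/mol. With the triple-zeta basis set, in electronic energy in the gas phase, the change from B3LYP-D3(BJ)/def2-SVP to B3LYP-D3(BJ)/def2-TZVP//B3LYP-D3(BJ)/def2-SVP lowers the barrier, counted from the reactant at its lowest located minimum, by 4.8 kcal/mol. For the other range-separated functional, in electronic energy in the gas phase, the change from B3LYP-D3(BJ)/def2-SVP to ωB97X-D/6-311+G(d,p)//B3LYP-D3(BJ)/def2-SVP lowers the barrier, counted from the reactant at its lowest located minimum, by 3.1 kcal/mol.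

The medium comes last: how far does the barrier move once a continuum surrounds the molecule? For the first solvent, going from the gas phase to a conductor-like polarizable continuum model of acetonitrile at B3LYP-D3(BJ)/def2-SVP, in electronic energy, moves the barrier, counted from the reactant at its lowest located minimum, by 0.0 kcal/mol, which counts as about the same, and going from the gas phase to the SMD (solvation model based on density) continuum model of acetonitrile at B3LYP-D3(BJ)/def2-SVP, in electronic energy, moves the barrier, counted from the reactant at its lowest located minimum, by 0.5 kcal/mol, which counts as about the same. For the second solvent, going from the gas phase to a conductor-like polarizable continuum model of toluene at B3LYP-D3(BJ)/def2-SVP, in electronic energy, moves the barrier, counted from the reactant at its lowest located minimum, by 0.0 kcal/mol, which counts as about the same, and going from the gas phase to the SMD (solvation model based on density) continuum model of toluene at B3LYP-D3(BJ)/def2-SVP, in electronic energy, moves the barrier, counted from the reactant at its lowest located minimum, by 0.9 kcal/mol, which counts as about the same.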